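The ring of atoms in which the bonds change has six members at the saddle point of this step, `[H]/[N:8]=[CH:1]\C.C[CH2:6][CH2:7][OH:5]>>[O:5]=[CH2:7].C[CH:1]([NH2:8])[CH2:6]C`. In this step a carbon-carbon bond forms, a hydrogen-nitrogen bond forms, a carbon-carbon bond breaks, a hydrogen-oxygen bond breaks, a carbon-oxygen single bond becomes a double bond and a carbon-nitrogen double bond becomes a single bond; the steps of its class, steps that start from two molecules, taken from a public data set and computed anew, all share this pattern of bonds between the same elements. The sorting looks at the changing bonds and at which of them share an atom, at nothing beyond in the molecules; the members hold up to 10 non-hydrogen atoms. One partner is ethanimine, `[H]/[N:8]=[CH:1]\C`: C1 carries one hydrogen and a methyl group and is double-bonded to N8, and N8 carries one hydrogen of its own. The other partner is an alcohol, `C[CH2:6][CH2:7][OH:5]`, a straight carbon chain that ends in a hydroxyl group. In it O5 bears H5 and is bonded to C7, a methylene carbon; C7 is bonded to C6, a second methylene carbon, and C6 carries the terminal methyl group. All of these species are neutral as drawn. Two bonds break: C7-C6 breaks, and O5-H5 breaks. Two bonds form: C6-C1 forms between the inner methylene carbon of the alcohol and the imine carbon, and H5-N8 forms between the hydroxyl hydrogen and the imine nitrogen. C7-O5 rises to a double bond, and C1-N8 drops to a single bond. The products are formaldehyde, `[CH2:7]=[O:5]`, in which C7 now bears a doubly bonded oxygen, and an amine, `C[CH2:6][CH:1](C)[NH2:8]`, in which C1 now bears an ethyl group and N8 is an amino group. In this class two molecules meet at the saddle point; level, geometries and harmonic frequencies: B3LYP-D3(BJ)/def2-SVP; ideal gases, 298.15 K, 1 atm each; barriers count from the separated molecules. The Gibbs free energy of activation is the electronic barrier plus the changes in zero-point energy and thermal enthalpy, plus the entropy term, which is minus the temperature times the change in entropy. A correction of +10.8 kcal/mol leads from this step's barrier of 53.2 kcal/mol in electronic energy to 64.0 kcal/mol in free energy. Taken alone the entropy term amounts to +12.4 kcal/mol; joining two freely moving molecules into one unit at the saddle point trades translation and rotation for vibration. 129 steps counted for the class: a median correction of +11.1 kcal/mol, four in five between +9.9 kcal/mol and +12.4 kcal/mol; this step's correction lies inside that range. To estimate a further step of this class, add 11.1 kcal/mol to its electronic barrier and expect to be within 1.3 kcal/mol, as for at least four in five counted steps. Tried on this step: 53.2 kcal/mol and 11.1 kcal/mol add up to 64.3 kcal/mol; the calculation gives 64.0 kcal/mol: 0.3 kcal/mol off, inside the margin. With the geometries unchanged, a better level, ωB97M-V/def2-TZVP, gives this step an electronic barrier of 64.3 kcal/mol.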